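The forecaster saw the two structures, the bonds that change, the level and the medium, and every number of the calculation stayed hidden from it. That is how I like to meet any new ring closure: drawing in hand, nothing else. The reaction as drawn is `Fc1cccc([N:3]=[N+:8]=[N-:7])c1.C/[CH:5]=[CH:4]/CC#N>>C[C@@H:5]1[N:7]=[N:8][N:3](c2cccc(F)c2)[C@H:4]1CC#N`. The step drawn here, read from left to right, is a 1,3-dipolar cycloaddition of an azide to an alkene. Partner A is `[N-:7]=[N+:8]=[N:3]c1cccc(F)c1`, which bears N3, N7 and N8, and partner B is `C/[CH:5]=[CH:4]/CC#N`, which bears C4 and C5.

Reading the drawing as somebody who makes molecules, I start with the azide. The aryl ring with its fluorine hangs on N3, N8 sits in the middle of the azide chain, and N7 is its free end. The fluorine stands meta to the azide on the ring. On the alkene, C5 carries the methyl group and C4 carries the cyanomethyl group. Two bonds form, N3-C4 and N7-C5, so a five-membered ring closes through N3, N8, N7, C5 and C4. In the same step C4-C5 drops to a single bond and N3-N8 drops to a single bond.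

The forecaster reasoned that neither alkene substituent would conjugate with the double bond. It thought the cyano group would pull only mildly through its methylene. The forecaster judged that this alkene would be a sluggish partner for an azide. A barrier above that of an activated alkene was what it expected. On the bonds, the forecaster reasoned that N3 would be the more nucleophilic end of the azide. It thought C4 would be the carbon depleted by the nearby cyano group. The methyl group on C5 should slow the N7-C5 bond slightly, and the fluorine should temper the effect at N3 without reversing it. The forecaster expected N3-C4 to be the shorter of the two forming bonds. It pictured the transition state as central between the two ends of the path.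

Now the optimised structure. The saddle point has an N3-C4 distance of 2.17 Å at the transition state. The forecast of 2.10 Å for N3-C4 turned out 0.07 Å too short, which counts as a hit. At the free end of the azide, the saddle point has an N7-C5 distance of 2.08 Å. The forecast of 2.25 Å for N7-C5 turned out 0.17 Å too long. The forecast that N3-C4 would be the shorter forming bond does not hold: N7-C5 is the shorter at the saddle point. For scale, the product has an N3-C4 distance of 1.46 Å at the product end of the path and an N7-C5 distance of 1.48 Å.

Distances are only one way to look at a bond. Bond orders are Wiberg bond orders in the IAO basis and charges are IAO charges, at B3LYP-D3(BJ)/def2-SVP. The two new bonds carry a bond order of 0.32 for N3-C4 at the transition state and a bond order of 0.39 for N7-C5. Inside the old azide and alkene units the calculation has a bond order of 1.36 for N3-N8, a bond order of 1.50 for C4-C5 and a bond order of 2.09 for N7-N8. N3-C4 stands at 33% of its change in bond order, and N7-C5 stands at 40% of its change in bond order. On average the two forming bonds stand at 36% of their change in bond order, and the pair shows a synchronicity of 0.90 at the transition state. The blind forecast that the transition state would be central does not hold: this is an early transition state.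

Next, what passes between the two molecules. Partner A has taken up 0.08 e of charge at the transition state, and partner B has given up 0.08 e of charge at the transition state. On the frontier orbitals, the gap from the HOMO of partner A to the LUMO of partner B at B3LYP-D3(BJ)/def2-SVP, 6.7 eV, is larger than the gap from the HOMO of partner B to the LUMO of partner A at B3LYP-D3(BJ)/def2-SVP, 6.0 eV.

That leaves the energy, the thing I care about most when planning a reaction. What follows is free energy (harmonic, 1 M) at ωB97M-V/def2-TZVP on geometries from B3LYP-D3(BJ)/def2-SVP in the gas phase, with each barrier counted from the complex of the two partners, wherever nothing else is named. The path has a single stage. The step delivers a reaction energy of -17.2 kcal/mol at ωB97M-V/def2-TZVP//B3LYP-D3(BJ)/def2-SVP in the gas phase, in free energy (harmonic, 1 M), between the minima at the two ends of the path. A change of medium comes next. At B3LYP-D3(BJ)/def2-SVP, in electronic energy, the SMD (solvation model based on density) continuum model of acetonitrile in place of the gas phase moves the barrier, counted from the separated molecules, by 0.2 kcal/mol: the two values count as about the same. Then the climb itself. Keeping the structures of the saddle point and of the minima on both sides as B3LYP-D3(BJ)/def2-SVP gave them, the barrier in free energy (harmonic, 1 M) above the complex of the two partners in the gas phase is 24.3 kcal/mol at B3LYP-D3(BJ)/def2-SVP, 24.0 kcal/mol at PBE0-D3(BJ)/def2-SVP, 26.0 kcal/mol at PBE0-D3(BJ)/def2-TZVP, 28.5 kcal/mol at ωB97X-D/def2-SVP and 29.2 kcal/mol at ωB97M-V/def2-TZVP. The blind forecast of 26.0 kcal/mol for the barrier in free energy (harmonic, 1 M) above the complex of the two partners at ωB97M-V/def2-TZVP//B3LYP-D3(BJ)/def2-SVP in the gas phase turned out 3.2 kcal/mol too low.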